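On seeing the two molecules, the forecaster thought of the formyl bond of one acid adding across the carbonyl group of the other. The structures themselves are simple to read. Both reactants are the same compound, `O=CO`, and they play different parts, as the labels show: `O=[CH:9]O` brings the carbon C9 and its hydrogen H9, and `O[CH:4]=[O:3]` brings the carbonyl carbon C4 and its oxygen O3. In the product `O=[C:9](O)[CH:4](O)[OH:3]` the two carbons are joined and O3 carries the former H9. Between reactants and product, C9-C4 forms, H9-O3 forms and C9-H9 breaks, while C4-O3 drops to a single bond. At the transition state the reacting atoms form a ring of four atoms.

The forecaster reasoned that a four-centre addition of this kind is formally forbidden, and it expected a high barrier for that reason. It argued that the formyl hydrogen is not acidic. It also reasoned that C9 would have no lone pair to offer until H9 had largely left. The forecaster judged that related additions of a carbon-hydrogen bond to a carbonyl group set the scale for the barrier, and it thought that attractive contacts between the two acids at the saddle point might take something off that scale. For the geometry, the forecaster pictured H9 sitting between C9 and O3, so that C9-H9 would be stretched but not broken. It expected C9-C4 to be the less developed of the new bonds, long compared with its value in the product. The forecaster assumed a reaction energy close to zero. From that, from the hydrogen placed between its two partners and from a partly made carbon-carbon bond, it concluded that the transition state would be central.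

Bond orders (Wiberg, IAO basis) and IAO charges are ours, at B3LYP-D3(BJ)/def2-SVP on the geometries of the RGD1 data set. The saddle point and the energies are that set's own: electronic energies at B3LYP-D3/TZVP in the gas phase, each side as the set optimised it, each molecule on its own. The set assigned the saddle point to this reaction with a trained classifier, and it reports no path followed from it at a DFT level.

The geometry of the four-membered ring comes first. The optimised saddle point has C9-C4 measuring 2.51 Å at the transition state. On this carbon-carbon distance: the forecast of 1.95 Å for C9-C4 came out 0.56 Å too short. The bond to the hydrogen is next, and the same structure shows C9-H9 measuring 1.98 Å. The forecast of 1.45 Å for C9-H9 came out 0.53 Å too short. The other contact of the hydrogen appears as H9-O3 measuring 1.01 Å.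

The bond orders describe the same picture in another currency. Around the hydrogen stand C9-H9 with a bond order of 0.14 and H9-O3 with a bond order of 0.65. The two carbons show C9-C4 with a bond order of 0.22, and the carbonyl group of the second acid has C4-O3 with a bond order of 1.28. As shares of the whole change, C9-H9 has made 84% of its change in bond order, and H9-O3 has made 78% of its change in bond order. For the new carbon-carbon bond, C9-C4 has made 24% of its change in bond order. At the transition state, C9-H9 is further along than C9-C4, and at the transition state, H9-O3 is further along than C9-C4. On average the three forming and breaking bonds stand at 62% of their change in bond order at the transition state. As to where the saddle point lies between the two sides, the blind forecast that the transition state would be central does not hold: this is a late transition state.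

The energies remain. The calculation gives a -6.5 kcal/mol reaction energy. The way back to the two acids has a reverse barrier of 68.3 kcal/mol above the product. In the forward direction the saddle point stands at a barrier of 61.7 kcal/mol above the separate reactants. For this height, the blind forecast of 73.0 kcal/mol for the barrier came out 11.3 kcal/mol too high. A second calculation, at the more reliable ωB97M-V/def2-TZVP//B3LYP-D3(BJ)/def2-SVP and with each molecule at its lowest located minimum, gives this step a forward barrier of 70.8 kcal/mol.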